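Let me read the drawing first: `C[C:6](=[CH2:2])[C:5](F)=[CH2:3].COC(=O)C[CH:9]=[O:8]>>COC(=O)C[C@H:9]1[CH2:2][C:6](C)=[C:5](F)[CH2:3][O:8]1`.

C5 carries the fluorine. C6 carries the methyl group. Both sit inside the chain of four carbons, and the ends of that chain are the methylene carbons C2 and C3. So C2 stands next to the methyl-bearing carbon and C3 next to the fluorine-bearing carbon. On the other molecule, C9 is the aldehyde carbon and O8 its oxygen. C9 also holds a methylene group that leads on to the ester group.

As drawn, from left to right, this step is a hetero-Diels-Alder reaction of a diene with a heterodienophile.

Now I go through the bonds. C2-C9 forms. C3-O8 forms. C9-O8 drops to a single bond. C2-C6 drops to a single bond, and so does C5-C3. C6-C5 rises to a double bond. That settles the drawing.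

At the saddle point, the reacting atoms form a ring of six atoms, and the shape is endo. That saddle point and the minima on both sides were optimised at B3LYP-D3(BJ)/def2-SVP. Every other level here is a single point on those structures.

So I have a fixed set of structures and three other levels. How large is the shift at each one? Which way does each shift go? Unless something else is named, barriers are counted from the separated molecules and given in electronic energy, in the gas phase, at B3LYP-D3(BJ)/def2-SVP.

I begin with the level that changes only the basis set. From B3LYP-D3(BJ)/def2-SVP to B3LYP-D3(BJ)/def2-TZVP//B3LYP-D3(BJ)/def2-SVP the barrier, counted from the separated molecules, rises by 4.8 kcal/mol; both barriers are in electronic energy in the gas phase.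

Then I take the two levels that share one basis set, one after the other. For the first of them, from B3LYP-D3(BJ)/def2-SVP to B3LYP/6-31G(d)//B3LYP-D3(BJ)/def2-SVP the barrier, counted from the separated molecules, rises by 8.0 kcal/mol; both barriers are in electronic energy in the gas phase. For the second, from B3LYP-D3(BJ)/def2-SVP to M06-2X/6-31G(d)//B3LYP-D3(BJ)/def2-SVP the barrier, counted from the separated molecules, rises by 3.6 kcal/mol; both barriers are in electronic energy in the gas phase.

Those are the shifts. Now I want the barriers themselves, in the same order. My starting point is a barrier of 18.4 kcal/mol above the separated molecules, in electronic energy at B3LYP-D3(BJ)/def2-SVP in the gas phase. Beside it I write a barrier of 23.2 kcal/mol above the separated molecules, in electronic energy at B3LYP-D3(BJ)/def2-TZVP//B3LYP-D3(BJ)/def2-SVP in the gas phase. Next on my list comes a barrier of 26.4 kcal/mol above the separated molecules, in electronic energy at B3LYP/6-31G(d)//B3LYP-D3(BJ)/def2-SVP in the gas phase. The list closes with a barrier of 22.0 kcal/mol above the separated molecules, in electronic energy at M06-2X/6-31G(d)//B3LYP-D3(BJ)/def2-SVP in the gas phase.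

One question remains. What does each level say about the two ends of the step?

I begin again at the geometry's own level, with a reaction energy of -28.9 kcal/mol between the separate, relaxed molecules of the two sides, in electronic energy at B3LYP-D3(BJ)/def2-SVP in the gas phase. Beside it I write a reaction energy of -21.8 kcal/mol between the separate, relaxed molecules of the two sides, in electronic energy at B3LYP-D3(BJ)/def2-TZVP//B3LYP-D3(BJ)/def2-SVP in the gas phase. Next comes a reaction energy of -22.9 kcal/mol between the separate, relaxed molecules of the two sides, in electronic energy at B3LYP/6-31G(d)//B3LYP-D3(BJ)/def2-SVP in the gas phase. I finish with a reaction energy of -34.8 kcal/mol between the separate, relaxed molecules of the two sides, in electronic energy at M06-2X/6-31G(d)//B3LYP-D3(BJ)/def2-SVP in the gas phase. Outside that comparison, ωB97M-V/def2-TZVP, which benchmarks usually find more accurate, gives this step a barrier of 25.7 kcal/mol and a reaction energy of -28.9 kcal/mol on the same geometries.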